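Question: what does the fragmentation of `[CH:2]#[C:6][C@H:7](O)[CH2:1][OH:4]` into `C=C=CO` and `C=O` look like at its transition state, what does the climb cost, and what became of a forecast made from the structures alone?

The forecaster thought of a retro-ene fragmentation on seeing the structures. It pictured six electrons cycling through a ring made of H4, O4, C1, C7, C6 and C2. The forecaster reasoned that no charged intermediate would be needed. In the forecaster's view the barrier should depend on how well this cyclic arrangement can organize itself.

The labelled reaction is `O[C@@H:7]([C:6]#[CH:2])[CH2:1][OH:4]>>O[CH:7]=[C:6]=[CH2:2].[O:4]=[CH2:1]`. The drawn structures tell which bonds are involved. H4 leaves the hydroxyl oxygen O4, so O4-H4 breaks. H4 ends up on the terminal alkyne carbon C2, so C2-H4 forms. The single bond C1-C7 breaks, and this cut separates the two products. O4-C1 rises to a double bond in the small carbonyl fragment. C7-C6 rises to a double bond, and the triple bond C6-C2 drops to a double bond, which leaves two cumulated double bonds in the other fragment. A second hydroxyl group stands on C7 and stays there throughout. The reacting atoms form a ring of six atoms at the transition state.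

On the barrier, the forecaster argued that the step should be demanding. It reasoned that the hydrogen would have to be delivered to a linear carbon of poor basicity, and that the ring would have to pucker to bring the hydrogen within reach. The forecaster held that a strong single bond would be given up while the new bond to hydrogen and the new carbonyl pi bond would be only partly developed at the saddle point. It thought that the hydroxyl group on C7 would help slightly, since the oxygen lone pair should stabilize whatever character develops on C7 as the neighbouring single bond stretches. The forecaster therefore expected a barrier somewhat below that of the unsubstituted parent system.

On the geometry, the forecaster expected the hydrogen transfer to be under way but incomplete at the saddle point. It guessed a stretched bond from oxygen to hydrogen and a new bond from carbon to hydrogen that would still be the longer of the two. The forecaster judged that the saddle point should sit midway along the path, which it called central.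

Now the calculation, beginning with the geometry of the six-membered ring. The saddle point shows 1.36 Å for C2-H4 and 1.23 Å for O4-H4 and 2.05 Å for C1-C7 at the transition state. For reference, the starting minimum has O4-H4 at 0.97 Å at the reactant end of the path and C1-C7 at 1.54 Å, and the finished allene has C2-H4 at 1.10 Å at the product end of the path.

How far has each bond changed at that point? A convention comes in here: the bond orders are of Wiberg's kind, in the IAO basis and the charges are IAO charges, at B3LYP-D3(BJ)/def2-SVP. For the hydrogen transfer, O4-H4 has made 49% of its change in bond order at the transition state, and C2-H4 has made 46% of its change in bond order. For the carbon skeleton, C1-C7 has made 54% of its change in bond order. On the two bonds to the migrating hydrogen, O4-H4 and C2-H4 are about equally far along at the transition state. The calculation also gives a synchronicity of 0.96 at the transition state, and along the path the bonds change in one stage. Over the whole ring, on average the three forming and breaking bonds stand at 50% of their change in bond order at the transition state.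

The energies need their convention too: the level is ωB97M-V/def2-TZVP//B3LYP-D3(BJ)/def2-SVP in the gas phase and the energies are given in electronic energy, unless something else is named; a barrier is counted from the minimum at the reactant end of the path. For the climb to the saddle point the calculation gives a barrier of 47.0 kcal/mol in electronic energy above the minimum at the reactant end of the path at ωB97M-V/def2-TZVP//B3LYP-D3(BJ)/def2-SVP in the gas phase. For the step as a whole it gives a reaction energy of 15.5 kcal/mol in electronic energy between the minima at the two ends of the path at ωB97M-V/def2-TZVP//B3LYP-D3(BJ)/def2-SVP in the gas phase.

The verdicts come guess by guess. On the climb: the blind forecast of 42.0 kcal/mol for the barrier in electronic energy above the minimum at the reactant end of the path at ωB97M-V/def2-TZVP//B3LYP-D3(BJ)/def2-SVP in the gas phase came out 5.0 kcal/mol too low. On the new bond to hydrogen: the blind forecast of 1.40 Å for C2-H4 at the transition state came out 0.04 Å too long, which counts as a hit. On the old bond to hydrogen: the forecast of 1.20 Å for O4-H4 came out 0.03 Å too short, which counts as a hit. On the place of the saddle point along the path: the blind forecast that the transition state would be central holds: the transition state is central.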